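`Fc1ccc(/[C:11]([CH:10]=[CH2:4])=[CH:8]/[CH:1]=[CH:7]\[CH3:2])cc1>>Fc1ccc([C:11](=[CH:10]/[CH3:4])/[CH:8]=[CH:1]\[CH:7]=[CH2:2])cc1`

`CCOC(=O)/[C:11]([CH:10]=[CH2:4])=[CH:8]/[CH:1]=[CH:7]\[CH3:2]>>CCOC(=O)[C:11](=[CH:10]/[CH3:4])/[CH:8]=[CH:1]\[CH:7]=[CH2:2]`

Read from left to right, both reactions drawn here are of one class: each is a [1,7]-sigmatropic hydrogen shift.

The single change between the two structures is the group on C11: the 4-fluorophenyl member carries a 4-fluorophenyl ring there, and the ethoxycarbonyl member carries an ethyl ester group, joined through its carbonyl carbon. Each reactant is an open-chain conjugated triene of seven carbons, running C4, C10, C11, C8, C1, C7, C2, with double bonds at C10-C4, C8-C11 and C7-C1, a methylene end at C4 and a methyl group at C2. In both reactions the H2-C4 bond forms and the H2-C2 bond breaks, so that H2 passes from one end of the chain to the other. In the same step, C2-C7, C1-C8 and C11-C10 rise to double bonds, and C7-C1, C8-C11 and C10-C4 drop to single bonds. C11 is the third chain atom counted from C4 and the fifth counted from C2. The changed group therefore sits further off: its carbon is attached to neither atom that gains or loses a bond to H2, nor to a neighbour of one, since C10 stands between C11 and C4, and C8, C1 and C7 stand between C11 and C2. Each product is an isomer of its reactant, a triene with its methyl group at C4 and its methylene end at C2, the group still on C11.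

The level and the medium stay the same throughout: B3LYP-D3(BJ)/def2-SVP, in the gas phase; one set of geometries, from B3LYP-D3(BJ)/def2-SVP, serves both kinds of energy, and the harmonic frequencies come from there too; no lower barrier is named where the two lie within 1.0 kcal/mol; the two barriers have the same kind of zero: the reactant at its lowest located minimum; a free energy here means 298.15 K and an ideal gas at 1 atm for every molecule.

In electronic energy the barrier is 21.8 kcal/mol for the 4-fluorophenyl member and 20.7 kcal/mol for the ethoxycarbonyl member: the two lie 1.1 kcal/mol apart, and the ethoxycarbonyl member has the lower barrier.

The barriers in free energy are 21.4 kcal/mol for the 4-fluorophenyl member and 20.2 kcal/mol for the ethoxycarbonyl member: the ethoxycarbonyl member has the lower barrier, by 1.2 kcal/mol.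

From electronic energy to free energy the 4-fluorophenyl member's barrier moves by -0.4 kcal/mol and the ethoxycarbonyl member's by -0.5 kcal/mol; the ethoxycarbonyl member's barrier less the 4-fluorophenyl member's makes a gap of -1.1 kcal/mol before the change and of -1.2 kcal/mol after, a move of 0.1 kcal/mol.

Over 164 counted pairs, made of 66 reactions of this class, a gap moves by 0.3 kcal/mol in the median where a barrier moves by 0.7 kcal/mol (sizes alone), and by 0.7 kcal/mol or less in eight pairs of ten; 102 of the pairs have a gap that is called in electronic energy: in free energy the order is kept in 79 of these, turned round in none and too close to call in 23; this pair is one of those counted.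

As for a further pair of this class, what the gap is in electronic energy serves as the estimate in free energy, and eight of ten stay within 0.7 kcal/mol of that; against a gap's 0.3 kcal/mol, a barrier's own median move is 0.7 kcal/mol: twice as much or more; how true the harmonic treatment is lies outside these numbers.

With 0.1 kcal/mol, the move of this pair's gap lies within the allowance of 0.7 kcal/mol; and the order stands: the lower barrier is the ethoxycarbonyl member's in electronic energy and in free energy.

How often such an estimate holds was counted on some computed cases of the class; for further cases it may hold less often.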